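The ring of atoms in which the bonds change belongs to the step `C=C/C=C/[c:8]1o[cH:1][cH:5][cH:3]1.COC(=O)[CH:4]=[CH2:6]>>C=C/C=C/[C@:8]12O[C@H:1]([CH:5]=[CH:3]1)[C@@H:4](C(=O)OC)[CH2:6]2`: at the saddle point it holds six reacting atoms, C8, C3, C5, C1, C4 and C6. The step drawn here, read from left to right, is a Diels-Alder reaction. C8 and C1 are the two carbons joined to oxygen in the five-membered ring of `C=C/C=C/[c:8]1[cH:3][cH:5][cH:1]o1`, and C8 also carries the dienyl side chain. In `[CH2:6]=[CH:4]C(=O)OC`, C6 is the methylene end and C4 is the carbon that bears the ester group. Two bonds form, C8-C6 and C1-C4. C6-C4 drops to a single bond, as do C8-C3 and C5-C1, while C3-C5 rises to a double bond. In the product the oxygen bridges C8 and C1, and the side chain remains on C8.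

This saddle point is exo, and the ester carbonyl group is s-cis to the reacting C6-C4 double bond. It was optimised at B3LYP-D3(BJ)/def2-SVP, as were the minima on both sides, and each of the other two levels is a single point on those geometries. How high is the barrier at the geometry's own level? What do the other two levels give for the same structures, and how far apart do the values lie?

For what comes next, unless the sentence names something else, read every energy as electronic energy at B3LYP-D3(BJ)/def2-SVP in the gas phase and every barrier as measured from the separated molecules. The comparison starts from a 19.4 kcal/mol barrier above the separated molecules, in electronic energy at B3LYP-D3(BJ)/def2-SVP in the gas phase. The first single point yields a 21.4 kcal/mol barrier above the separated molecules, in electronic energy at M06-2X/def2-TZVP//B3LYP-D3(BJ)/def2-SVP in the gas phase. The second single point yields a 20.1 kcal/mol barrier above the separated molecules, in electronic energy at ωB97M-V/def2-TZVP//B3LYP-D3(BJ)/def2-SVP in the gas phase.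

Now the reaction energies, taken in the same sequence. The geometry's own level gives a reaction energy that comes to -2.6 kcal/mol between the separate, relaxed molecules of the two sides, in electronic energy at B3LYP-D3(BJ)/def2-SVP in the gas phase. The first single point yields a reaction energy that comes to -4.9 kcal/mol between the separate, relaxed molecules of the two sides, in electronic energy at M06-2X/def2-TZVP//B3LYP-D3(BJ)/def2-SVP in the gas phase. The second single point yields a reaction energy that comes to -9.8 kcal/mol between the separate, relaxed molecules of the two sides, in electronic energy at ωB97M-V/def2-TZVP//B3LYP-D3(BJ)/def2-SVP in the gas phase.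

How large is each shift in the barrier, then, level by level? With B3LYP-D3(BJ)/def2-SVP as the reference, M06-2X/def2-TZVP//B3LYP-D3(BJ)/def2-SVP gives a barrier, counted from the separated molecules, that is 2.0 kcal/mol higher, in electronic energy in the gas phase. For the remaining level, with B3LYP-D3(BJ)/def2-SVP as the reference, ωB97M-V/def2-TZVP//B3LYP-D3(BJ)/def2-SVP moves the barrier, counted from the separated molecules, by no more than 0.7 kcal/mol, in electronic energy in the gas phase: the two values count as about the same.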